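How high is the barrier of the step `C1CC(O)(Cc2ccccc2)CCN1CCNC(=O)Nc1cc[n:2]c2n(C)cnc21.c1c(ccc(F)c1)[CH2:4][Br:8]>>C(C1(O)CCN(CCNC(Nc2cc[n+:2]([CH2:4]c3ccc(F)cc3)c3c2ncn3C)=O)CC1)c1ccccc1.[Br-:8]`, and how long are N2-C4 and C4-Br8 at its transition state?

The forecaster pictured N2 attacking C4 from the rear with bromide leaving. It reasoned that two neutral molecules would become an ion pair with nothing to stabilise the growing charge separation. Bromide would then have to be pulled well away before the charges could hold each other by their own attraction. The forecaster expected several features to lower the barrier. The benzylic carbon should let the aromatic ring support the electron-poor centre at C4. It reasoned that the ureido nitrogen and the fused imidazole ring would push electron density onto N2. N2 should then be a better nucleophile with its pyridinium charge well delocalised. The forecaster thought the large polarisable substrate would help to absorb charge too. The forecaster expected the methyl group on the neighbouring ring to hamper the approach of the benzyl group and to keep the forming bond somewhat long. Bringing two separate molecules together should also add an entropic penalty to the free energy. The forecaster expected C4-Br8 at the transition state to be stretched well beyond its normal length. It expected N2-C4 there to be clearly longer than a finished bond.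

The drawing shows a substitution of halide by a pyridine-type nitrogen. In the drawn product N2 carries a positive formal charge and the fluorobenzyl group, and bromide stands alone as an anion; N2-C4 forms and C4-Br8 breaks. Energies and structures were taken from OrbMol v2, a neural network potential. From here on, counting starts at the separate molecules, with gas-phase free energy (298 K and 1 atm, Grimme's treatment of low modes), unless said otherwise.

For the height of the step, the calculation shows a barrier of 41.5 kcal/mol. The blind guess of 29.0 kcal/mol for the barrier turned out 12.5 kcal/mol too low. The path was traced from one starting conformer.

Bond orders (Wiberg) and charges were taken from GFN2-xTB. The two changing bonds show an N2-C4 bond order of 0.36 at the transition state and a C4-Br8 bond order of 0.43. For the reacting molecules, the substrate has given up charge at the transition state, and the fluorobenzyl bromide has taken up charge at the transition state.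

The forming bond comes next, with N2-C4 measuring 1.49 Å at the product end and N2-C4 measuring 1.98 Å in the transition structure. The guess of 2.12 Å for N2-C4 was 0.14 Å too long. The breaking bond shows C4-Br8 of length 1.97 Å in the path's first minimum, beside a C4-Br8 length of 2.59 Å at the saddle point. The guess of 2.55 Å for C4-Br8 ended up 0.04 Å too short. The potential imitates ωB97M-V with def2-TZVPD.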